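`O=C[C@H:8]1[CH2:3][C:6](c2ccccc2)=[N:2]1>>O=C/[CH:8]=[N:2]/[C:6](c1ccccc1)=[CH2:3]`

`FC(F)(F)O[C@H:8]1[CH2:3][C:6](c2ccccc2)=[N:2]1>>FC(F)(F)O/[CH:8]=[N:2]/[C:6](c1ccccc1)=[CH2:3]`

Each of the two reactions drawn here, read from left to right, is a four-electron ring opening of a 1-azetine.

Only one thing differs between these two: the group on C8, a formyl group in the formyl member and a trifluoromethoxy group in the trifluoromethoxy member. Everything else in the drawings is shared. Each reactant is a four-membered ring of C8, C3, C6 and N2, with one double bond in the ring, between C6 and N2. C3 is a ring methylene. C6 carries a phenyl ring. C8 is a stereocentre, bonded to N2 and C3, and it carries one hydrogen and the varied group. In the formyl member that group is attached to C8 through its carbonyl carbon. In the trifluoromethoxy member it is attached through its oxygen, and that oxygen leads on to a carbon with three fluorines.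

The bond changes are the same in both members. C3-C8 breaks, which opens the ring, and no new bond forms between atoms that were apart. C3-C6 rises to a double bond. N2-C8 rises to a double bond. C6-N2 drops to a single bond. The varied group sits directly on a reacting atom: C8 is one end of the bond that breaks. Each product is an open chain: C3 is a terminal methylene double-bonded to C6, C6 keeps the phenyl ring and is single-bonded to N2, and N2 is double-bonded to C8, which keeps its hydrogen and its group.

The energies at both levels rest on the geometries optimised at B3LYP-D3(BJ)/def2-SVP; the barriers are told in electronic energy, in the gas phase; no lower barrier is named where the two lie within 1.0 kcal/mol; both members' barriers are counted from the reactant at its lowest located minimum.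

The barriers at B3LYP-D3(BJ)/def2-SVP are 31.8 kcal/mol for the formyl member and 27.1 kcal/mol for the trifluoromethoxy member: the trifluoromethoxy member has the lower one, by 4.7 kcal/mol.

At B3LYP-D3(BJ)/def2-TZVP the calculation gives 30.4 kcal/mol for the formyl member and 27.0 kcal/mol for the trifluoromethoxy member, a gap of 3.4 kcal/mol with the trifluoromethoxy member as the lower.

Set against B3LYP-D3(BJ)/def2-SVP, B3LYP-D3(BJ)/def2-TZVP moves the formyl member's barrier by -1.4 kcal/mol and the trifluoromethoxy member's by -0.1 kcal/mol; the gap between the two, counted as the trifluoromethoxy member's barrier less the formyl member's, changes from -4.7 kcal/mol to -3.4 kcal/mol, by 1.3 kcal/mol.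

With 399 pairs of 336 reactions of this class counted, a barrier's move has a median size of 1.3 kcal/mol, a gap's move one of 0.3 kcal/mol, and eight of ten gaps move by no more than 1.0 kcal/mol; counted over the 266 pairs whose gap is called at B3LYP-D3(BJ)/def2-SVP: the same order at B3LYP-D3(BJ)/def2-TZVP in 243, the other order in none, too close to call in 23; the count holds this pair too.

Turning to a further pair of the class, the gap at B3LYP-D3(BJ)/def2-TZVP is usually found within 1.0 kcal/mol of the gap at B3LYP-D3(BJ)/def2-SVP; a single barrier is another matter: its median move, 1.3 kcal/mol, is at least twice the gap's, 0.3 kcal/mol; none of these numbers says how accurate either level is.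

This pair's own move of the gap, 1.3 kcal/mol, lies beyond the 1.0 kcal/mol of eight in ten; the trifluoromethoxy member has the lower barrier at B3LYP-D3(BJ)/def2-SVP and at B3LYP-D3(BJ)/def2-TZVP alike: the order holds.

How often such an estimate holds was counted on some computed cases of the class; for further cases it may hold less often.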